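`CC(C)(C)[C:1]#[N+:7][N-:3]C.Cl[C:9]#[CH:5]`

What has to be made and what has to be broken at C1, C9, N3 and C5 in `CC(C)(C)[C:1]#[N+:7][N-:3]C.Cl[C:9]#[CH:5]>>CC(C)(C)[c:1]1[n:7][n:3](C)[cH:5][c:9]1Cl`?

As drawn, from left to right, this step is a 1,3-dipolar cycloaddition of a nitrile imine to an alkyne.

Two bonds form, C1-C9 and N3-C5, and they join the two ends of one molecule to the two ends of the other. No bond is broken outright: C1-N7 and C9-C5 are drawn triple on the left and stand as ring bonds on the right. On the left sits the nitrile imine `C[N-:3][N+:7]#[C:1]C(C)(C)C`, a chain of C1, N7 and N3 with a formal plus charge on N7 and a formal minus charge on N3. C1 carries a tert-butyl group and N3 a methyl group. Beside it stands chloroethyne `[CH:5]#[C:9]Cl`, whose C9 carries the chlorine and whose C5 carries the hydrogen. On the right is one neutral molecule, the pyrazole `C[n:3]1[cH:5][c:9](Cl)[c:1](C(C)(C)C)[n:7]1`, a five-membered ring of two nitrogens and three carbons with no formal charges. Going round it from C1 one meets N7, N3, C5 and C9, and C9 closes back onto C1. The chlorine on C9 and the tert-butyl group on C1 stand on neighbouring ring carbons, and the hydrogen on C5 stands next to the methyl-bearing N3.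

All energies are electronic energies in the gas phase; by reaction energy is meant the difference between the separate, relaxed molecules of the two sides; the geometries come from B3LYP-D3(BJ)/def2-SVP and stay the same at both levels. At B3LYP/def2-SVP this step's reaction energy is -109.7 kcal/mol; at B3LYP-D3(BJ)/def2-SVP it is -117.4 kcal/mol; that is a shift of -7.7 kcal/mol. In this class, with 384 steps counted, the median shift is -7.7 kcal/mol and eight of ten fall between -9.7 kcal/mol and -5.3 kcal/mol; among those counted, this step lies inside that span. For a further step in this class, its reaction energy at B3LYP/def2-SVP less 7.7 kcal/mol stands for the one at B3LYP-D3(BJ)/def2-SVP, with a margin of 2.4 kcal/mol, as far as that span reaches from the median; that margin is on the change of level alone. On this step -109.7 kcal/mol less 7.7 kcal/mol gives -117.4 kcal/mol, which is the value computed at B3LYP-D3(BJ)/def2-SVP to the tenth.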